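We start at the reactant end of the path, with both partners on the board: `CC/[CH:2]=[N+:9](/C)[CH2-:8].OC[C:5]#[CH:3]>>CC[C@@H:2]1[N:9](C)[CH2:8][C:5](CO)=[CH:3]1`. The step drawn here, read from left to right, is a 1,3-dipolar cycloaddition of an azomethine ylide to an alkyne. Let us read the left partner, `[CH2-:8]/[N+:9](C)=[CH:2]\CC`, atom by atom. C2 carries the ethyl group and one hydrogen and is double-bonded to N9. N9 carries a methyl group and the drawn plus sign, and its third neighbour is C8, a methylene end with the drawn minus sign. So we have a chain of three atoms, C2, N9 and C8, with N9 in the middle. In the right partner, `[CH:3]#[C:5]CO`, C3 carries one hydrogen, C5 carries the hydroxymethyl group, and a triple bond joins the two.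

Now we turn to the right side of the arrow, `CC[C@H:2]1[CH:3]=[C:5](CO)[CH2:8][N:9]1C`. Two bonds form, C2-C3 and C8-C5. They join the chain of three atoms to the pair C3 and C5, so a five-membered ring closes, made of C2, N9, C8, C5 and C3. In that ring C3 and C5 are joined by a double bond, and N9 has single bonds to C2 and C8. The ethyl group stays on C2, the methyl group on N9 and the hydroxymethyl group on C5.

Two conventions go up in the corner of the board. What follows is electronic energy at B3LYP-D3(BJ)/def2-SVP in the gas phase wherever nothing else is named, with each barrier counted from the complex of the two partners. By bond order is meant the Wiberg bond order in the IAO basis, by charge the IAO charge.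

Where on the path does the transition state lie? The transition state comes at 23% of the stretch of the path in which the bonds change. The atoms to watch are C2, C3, C5 and C8. At 23% of the stretch of the path in which the bonds change the electronic energy at B3LYP-D3(BJ)/def2-SVP in the gas phase is 2.3 kcal/mol above the complex of the two partners, with C2-C3 at 2.50 Å (bond order 0.20), C8-C5 at 2.55 Å (0.19). Here we have a barrier of 2.3 kcal/mol in electronic energy above the complex of the two partners at B3LYP-D3(BJ)/def2-SVP in the gas phase. Right beside it stands a barrier of 3.5 kcal/mol in electronic energy above the complex of the two partners at ωB97M-V/def2-TZVP//B3LYP-D3(BJ)/def2-SVP in the gas phase.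

How far have the bond changes come at the transition state? Judged by how far the bond changes have come at the transition state, 17% on average (under 40% early, over 60% late), the transition state is early; the per cent of the stretch says where it lies on the way, which is another measure. Which of the two new bonds has come further there? C2-C3 and C8-C5 are about equally far along at the transition state. Do they change together along the path, or one after the other? Along the path C2-C3 and C8-C5 change together.

We return to the atoms C2, C3, C5 and C8 once more. At 97% of the stretch of the path in which the bonds change the electronic energy at B3LYP-D3(BJ)/def2-SVP in the gas phase is 60.8 kcal/mol below the complex of the two partners, with C2-C3 at 1.62 Å (bond order 0.95), C8-C5 at 1.59 Å (0.95). The point at 97% of that stretch is not the path's end: its energy stands 19.4 kcal/mol above the minimum at the product end of the path. The calculation gives a -80.2 kcal/mol reaction energy in electronic energy between the minima at the two ends of the path at B3LYP-D3(BJ)/def2-SVP in the gas phase.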